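`C[C-:5]([N+:10](C1CC1)=[CH2:1])[CH:7]=[C:4](C)[CH3:9]`

A cyclopropyl group sits on the nitrogen N10 and a methyl group on the neighbouring carbon C5, while C4 at the far end of the vinyl group bears two methyl groups, one of them C9, which carries the hydrogen H9. The step is drawn as `C[C-:5]([N+:10](C1CC1)=[CH2:1])[CH:7]=[C:4](C)[CH3:9]>>C/[C:5]([N:10](C1CC1)[CH3:1])=[CH:7]/[C:4](C)=[CH2:9]`. The step drawn here, read from left to right, is a [1,6] shift of hydrogen from a methyl group, cis to the dipole on the far carbon of the vinyl group, to the methylene end of a vinyl azomethine ylide, giving an N-methyl-1-aminodiene. In the reactant `[CH2:1]=[N+:10]([C-:5](C)[CH:7]=[C:4](C)[CH3:9])C1CC1`, N10 carries the formal positive charge and C5 the formal negative charge. N10 is joined to C5, to the cyclopropyl ring and, by a double bond, to the methylene carbon C1. C5 is also bonded to C7, a vinyl carbon bearing one hydrogen, and C7 is double-bonded to C4. The product `[CH2:9]=[C:4](C)/[CH:7]=[C:5](/C)[N:10]([CH3:1])C1CC1` is a neutral molecule with no formal charges, and its nitrogen N10 is an amine nitrogen bonded to C5, to the cyclopropyl ring and to C1. H9 passes from C9 to C1: the H9-C1 bond forms and the H9-C9 bond breaks. C1 ends as a methyl carbon and C9 as a methylene end. N10-C1 drops to a single bond. C7-C5 rises to a double bond, C4-C7 drops to a single bond, and C9-C4 rises to a double bond. The two levels differ in how the energy is computed, not in the structures: the geometries are those of B3LYP-D3(BJ)/def2-SVP; the energies are electronic, in the gas phase; each reaction energy is taken between the reactant and the product, each at its lowest located minimum. At M06-2X/def2-TZVP this step's reaction energy is -25.3 kcal/mol; at ωB97M-V/def2-TZVP it is -27.5 kcal/mol, a shift of -2.2 kcal/mol. Over 127 counted steps of this class, the same change of level shifts the reaction energy by -1.7 kcal/mol in the median, by -2.6 kcal/mol to -1.0 kcal/mol in eight of ten; this step, one of those counted, lies inside that span. With a further step of this class in hand, the reaction energy at ωB97M-V/def2-TZVP is estimated as the one at M06-2X/def2-TZVP less 1.7 kcal/mol, give or take 0.9 kcal/mol (how far that span reaches from its median); that margin is on the change of level alone; in this class the margin exceeds half of the median shift (0.9 kcal/mol against 1.7 kcal/mol): eight of ten counted steps shift the same way, by anything from -2.6 kcal/mol to -1.0 kcal/mol, so the rule gives the direction rather than the size. Worked on this step, -25.3 kcal/mol less 1.7 kcal/mol makes -27.0 kcal/mol; at ωB97M-V/def2-TZVP the calculation gives -27.5 kcal/mol; the two values lie 0.5 kcal/mol apart, inside the margin; if the 1.7 kcal/mol is left out, the gap comes to 2.2 kcal/mol.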